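Student: When the N-H bond at the far end of the hydrazine chain is given up, which nitrogen's charge changes most on the way to the transition state, perhaps the methyl-bearing nitrogen next to the amidine carbon?

Tutor: Start from the reaction as drawn. `C/[N:2]=[C:4](\C)[N:9](C)[NH:3][NH2:6]>>C[NH:2]/[C:4](C)=[N:9]\C.[H]/[N:6]=[N:3]/[H]` The reactant is an amidine whose amine nitrogen carries a methyl group and a chain of two further nitrogens. The drawing shows N2-H6 forms, N6-H6 breaks and N9-N3 breaks, and the reacting atoms form a ring of six atoms at the transition state. The products are `C[NH:2]/[C:4](C)=[N:9]\C` and `[H]/[N:6]=[N:3]/[H]`. In the calculation, where the path ends, the product molecules lie side by side in one complex.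

The IAO charges on the named atoms, at B3LYP-D3(BJ)/def2-SVP, in e, each at the reactant end of the path, at the transition state and at the product end: H6 0.22, 0.25, 0.26; N6 -0.46, -0.25, -0.28; N3 -0.22, -0.25, -0.25; N9 -0.11, -0.34, -0.38; C4 0.24, 0.25, 0.27; N2 -0.37, -0.37, -0.32.

N9 is the amine nitrogen of the amidine, bonded in the drawing to a methyl group, to carbon C4 and to the chain nitrogen N3, and on the way to the transition state N9 has become more negative by 0.23 e: the largest such shift among the named atoms. N6 is the terminal nitrogen of the chain, the amino group that holds H6 in the reactant, and on the way to the transition state N6 has become more positive by 0.21 e: the largest such shift among the named atoms. Of the whole shift in charge on the named atoms the larger part lies before the transition state.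

Once more in the order reactant end of the path, transition state, product end, the bonds that change have these Wiberg orders (IAO basis, at B3LYP-D3(BJ)/def2-SVP): N2-H6 0.00, 0.19, 0.90; N6-H6 0.92, 0.70, 0.00; N9-N3 1.00, 0.31, 0.03; N3-N6 1.03, 1.50, 2.03; N9-C4 1.12, 1.41, 1.68; C4-N2 1.75, 1.47, 1.19.

N9-N3 is the link between the amidine and the nitrogen chain, N2-H6 the new bond at the imine nitrogen, and among the bonds that form or break the one furthest along at the transition state is N9-N3, which breaks, at 71% of its change in bond order; the one least far along is N2-H6, which forms, at 21%. The Wiberg orders of an atom's own changing bonds, summed at the reactant end of the path, then at the transition state, then at the product end: N9 (N9-N3 and N9-C4): 2.12, 1.72, 1.71, with a value at the transition state that is neither its lowest nor its highest by as much as 0.10; N6 (N6-H6 and N3-N6): 1.95, 2.20, 2.03, with its highest value at the transition state.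

For the step that frees the two-nitrogen fragment from the amidine, the computed path has a barrier of 40.4 kcal/mol in electronic energy above the minimum at the reactant end of the path at ωB97M-V/def2-TZVP//B3LYP-D3(BJ)/def2-SVP in the gas phase.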